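Look at what sits around the reacting atoms in this step: `CCOC[C@@:1]1([Cl:8])[N:2]=[N:4]1>>CCOC[C:1][Cl:8].[N:2]#[N:4]`. The step drawn here, read from left to right, is a loss of dinitrogen from a diazirine to a carbene.

What does C1 carry on the left? You find two groups outside the ring: the chlorine atom Cl8 and an ethoxymethyl group. The atom of that group next to C1 is its methylene carbon. Beyond the methylene carbon comes the ether oxygen, and then an ethyl group. Count the bonds at C1 and you reach four: to Cl8, to the methylene carbon, to N2 and to N4, so C1 bears no hydrogen.

And the nitrogens? N2 and N4 carry no substituent: each is bonded to C1 and to the other nitrogen, and a double bond joins the pair. You can now count the ring of the reactant, which has three atoms: C1, N2 and N4.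

Which bonds have to change to get from left to right? Two bonds break, C1-N2 and C1-N4. The link between N2 and N4 stays, drawn double in the ring and triple on the right, in free dinitrogen, `N#N`. Does the ethoxymethyl group take part? You see it drawn the same on both sides, and Cl8 stays on C1 as well.

What is left behind once the nitrogens have gone? That is the carbene `CCOC[C:1][Cl:8]`, an open chain. C1 now bears two groups, Cl8 and the ethoxymethyl group, and the ring of the reactant is gone.

On geometries from B3LYP-D3(BJ)/def2-SVP throughout: electronic energies in the gas phase, with barriers from the reactant at its lowest located minimum. -4.7 kcal/mol: by so much this step's barrier moves from B3LYP-D3(BJ)/def2-SVP, 33.5 kcal/mol, to B3LYP-D3(BJ)/def2-TZVP, 28.8 kcal/mol. Eight of ten of the 56 steps of its class computed alike show a move between -5.3 kcal/mol and -3.3 kcal/mol, with a median of -4.4 kcal/mol: this step lies inside that span. Add the class's median to a barrier at B3LYP-D3(BJ)/def2-SVP: in eight of ten or more of these steps the sum lay within 1.1 kcal/mol of the barrier at B3LYP-D3(BJ)/def2-TZVP; on a next step of the class allow for as much. For this step the sum is 29.1 kcal/mol and the barrier at B3LYP-D3(BJ)/def2-TZVP 28.8 kcal/mol: 0.3 kcal/mol apart, within the allowance; taken as it is, the barrier at B3LYP-D3(BJ)/def2-SVP misses that at B3LYP-D3(BJ)/def2-TZVP by 4.7 kcal/mol; this step is one of the 56 steps counted.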